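`Fc1c(F)c(F)c([CH2:3][C:7][Cl:4])c(F)c1F`

A pentafluorophenyl ring sits on C3 and a chlorine atom, Cl4, on the adjacent carbon C7 in the step drawn as `Fc1c(F)c(F)c([CH2:3][C:7][Cl:4])c(F)c1F>>Fc1c(F)c(F)c(/[CH:3]=[CH:7]\[Cl:4])c(F)c1F`. The step drawn here, read from left to right, is a 1,2-shift of hydrogen in a singlet carbene. The reactant, `Fc1c(F)c(F)c([CH2:3][C:7][Cl:4])c(F)c1F`, is a carbene: C7 carries two substituents, Cl4 and C3, and no hydrogen. C3 in this molecule is a methylene carbon joined to the ring, to C7 and to two hydrogens, one of them the named H3. The ring bears fluorine at all five of its remaining positions, including both positions next to the carbon attached to C3. The product, `Fc1c(F)c(F)c(/[CH:3]=[CH:7]\[Cl:4])c(F)c1F`, is a chloroalkene with one hydrogen on each alkene carbon. Its C3 bears the ring and the unnamed hydrogen, and its C7 bears Cl4 and the former H3. The drawing places the ring and Cl4 on the same side of the double bond. H3 passes from C3 to C7: the H3-C3 bond breaks and the H3-C7 bond forms. C3-C7, a single bond in the reactant, rises to a double bond in the product. A reaction energy is the difference between the reactant and the product, each at its lowest located minimum; electronic energies in the gas phase are used throughout; the two levels differ in how the energy is computed, not in the structures: the geometries are those of B3LYP-D3(BJ)/def2-SVP. For this step the calculation gives a reaction energy of -61.0 kcal/mol at B3LYP-D3(BJ)/def2-SVP and of -57.2 kcal/mol at ωB97M-V/def2-TZVP; the shift is +3.8 kcal/mol. Among the 117 steps counted for this class, the same change of level shifts the reaction energy by +3.7 kcal/mol in the median, by +2.6 kcal/mol to +5.4 kcal/mol in eight of ten; this step is among those counted and lies inside that span. For a further step in this class, the estimate of the reaction energy at ωB97M-V/def2-TZVP is the value at B3LYP-D3(BJ)/def2-SVP plus 3.7 kcal/mol, usually to within 1.7 kcal/mol, as far as that span reaches from the median; it is the shift's spread that the margin measures: how near either level comes to the true value is another matter. Worked on this step, -61.0 kcal/mol plus 3.7 kcal/mol makes -57.3 kcal/mol; at ωB97M-V/def2-TZVP the calculation gives -57.2 kcal/mol, 0.1 kcal/mol away, inside the margin.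

How often such an estimate holds was counted on some computed cases of the class; for further cases it may hold less often.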